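I begin any step the same way: I draw the two partners and mark the atoms that matter. At the reactant end of the path, `F[C:3]([CH:10]=[C:7]=[O:1])=[O:2]` stands on one side and `[CH2:8]=[O:6]` on the other. In the ketene partner, C3 carries the fluorine and a double bond to O2, and a single bond joins it to C10. C10 carries one hydrogen and a double bond to C7, and C7 in turn has a double bond to O1. That makes a chain running O2, C3, C10, C7, with O2 and C7 at its two ends. The other partner is a methylene carbon, C8, double-bonded to O6. Across the arrow stands `F[C:3]1=[CH:10][C:7](=[O:1])[O:6][CH2:8][O:2]1`.

As drawn, from left to right, this step is a [4+2] cycloaddition of an alpha-oxoketene with a carbonyl compound to a 1,3-dioxin-4-one.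

The product has a six-membered ring. Going round it, the atoms are C3, C10, C7, O6, C8 and O2, with the fluorine still on C3 and O1 outside the ring on C7. Every atom of both partners ends up in this one molecule, and nothing has to leave. Two new bonds are needed: O2-C8 forms and C7-O6 forms. Each joins an end of the chain to the other partner. C3-C10 rises to a double bond. O2-C3 drops to a single bond, C10-C7 drops to a single bond, and C8-O6 drops to a single bond. O1-C7 is drawn as a double bond on both sides of the arrow.

As someone who has to plan around a step like this, I want some plain answers. Where on the path does the transition state lie? How high does it stand above the two partners? Does the path go in one stage, or does it stop at an intermediate? And where does the product end lie in energy?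

For the heights along the way, unless something else is named, an energy here is an electronic energy at B3LYP-D3(BJ)/def2-SVP in the gas phase, and a barrier is counted from the complex of the two partners. For the bonds, the bond orders are of Wiberg's kind, in the IAO basis and the charges are IAO charges.

The gaps to watch are O2 to C8 and C7 to O6. At 3% of the stretch of the path in which the bonds change the electronic energy at B3LYP-D3(BJ)/def2-SVP in the gas phase is 3.7 kcal/mol above the complex of the two partners, with O2-C8 at 2.49 Å (bond order 0.05), C7-O6 at 2.41 Å (0.07).

Next I look for the top of the climb, the one point every molecule has to pass on this path. The transition state lies at 47% of the stretch of the path in which the bonds change. Judged by how far the bond changes have come, the transition state is early. The climb comes out as a barrier of 5.7 kcal/mol in electronic energy above the complex of the two partners at B3LYP-D3(BJ)/def2-SVP in the gas phase. Right beside it stands a barrier of 9.1 kcal/mol in electronic energy above the complex of the two partners at ωB97M-V/def2-TZVP//B3LYP-D3(BJ)/def2-SVP in the gas phase.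

What about an intermediate on the way? The path has a single stage.

Back to the same two pairs of atoms, O2 with C8 and C7 with O6. At 50% of the stretch of the path in which the bonds change the electronic energy at B3LYP-D3(BJ)/def2-SVP in the gas phase is 5.6 kcal/mol above the complex of the two partners, with O2-C8 at 2.11 Å (bond order 0.21), C7-O6 at 1.91 Å (0.33). The point at 50% of that stretch is not the path's end: its energy stands 22.7 kcal/mol above the minimum at the product end of the path. For the whole step the calculation gives a -17.1 kcal/mol reaction energy in electronic energy between the minima at the two ends of the path at B3LYP-D3(BJ)/def2-SVP in the gas phase.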